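`C/[CH:3]=[N:8]/[CH:7]=[CH2:2].[H][H]`

Six reacting atoms close a ring at the saddle point of this step: C2, C7, N8, C3, Ha and Hb. What has to be known about this ring before any number is worth trusting? Begin with what the drawn structures settle. The hydrogen molecule `[H][H]` meets `[CH2:2]=[CH:7]/[N:8]=[CH:3]/C`, and the step ends in `[CH3:2]/[CH:7]=[N:8]\[CH2:3]C`. Ha-Hb breaks, C2-Hb forms and C3-Ha forms. C3-N8 drops to a single bond, C7-N8 rises to a double bond, and C2-C7 drops to a single bond.

The drawing carries no energy, and a barrier is always a barrier at some level. Which level, then, stands behind the structures? The saddle point and the minima on both sides were optimised at B3LYP-D3(BJ)/def2-SVP, and every other level here is a single point on those geometries. Two questions are open. How high is the barrier at each level? And how far does each number differ from the one at the geometry's own level?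

Unless something else is named, an energy here is an electronic energy at B3LYP-D3(BJ)/def2-SVP in the gas phase, and a barrier is counted from the separated molecules. For the geometry's own level, the calculation has a barrier of 26.2 kcal/mol in electronic energy above the separated molecules at B3LYP-D3(BJ)/def2-SVP in the gas phase. What does the first single point bring? It comes out as a barrier of 31.8 kcal/mol in electronic energy above the separated molecules at M06-2X/def2-TZVP//B3LYP-D3(BJ)/def2-SVP in the gas phase. A sceptic asks for the next level as well, and the second single point yields a barrier of 31.2 kcal/mol in electronic energy above the separated molecules at ωB97M-V/def2-TZVP//B3LYP-D3(BJ)/def2-SVP in the gas phase.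

Now to the size and direction of each difference, level by level. In electronic energy in the gas phase, the change from B3LYP-D3(BJ)/def2-SVP to M06-2X/def2-TZVP//B3LYP-D3(BJ)/def2-SVP raises the barrier, counted from the separated molecules, by 5.6 kcal/mol. For the remaining level, in electronic energy in the gas phase, the change from B3LYP-D3(BJ)/def2-SVP to ωB97M-V/def2-TZVP//B3LYP-D3(BJ)/def2-SVP raises the barrier, counted from the separated molecules, by 5.0 kcal/mol.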